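`C[B:2](C)[C@H:9]1[CH:3]=[CH:4][CH:1]=[C:6]1Br>>C[B:2](C)[C@@H:3]1[CH:9]=[C:6](Br)[CH:1]=[CH:4]1`

`CC(C)[C:6]1=[CH:1][CH:4]=[CH:3][C@H:9]1[B:2](C)C>>CC(C)[C:6]1=[CH:9][C@H:3]([B:2](C)C)[CH:4]=[CH:1]1`

As drawn, from left to right, either reaction is a [1,5]-sigmatropic shift of a boryl group around a cyclopentadiene ring.

Same in the bromo member and the isopropyl member: a five-membered carbon ring with two double bonds, and one saturated ring carbon holding a hydrogen and a dimethylboryl group. That saturated carbon is C9, and the boron is B2. Going round the ring from it: C9, C3, C4, C1, C6, back to C9, with the double bonds drawn at C3-C4 and C1-C6. In both reactions B2-C3 forms and B2-C9 breaks, which puts the boryl group on C3, a ring neighbour of C9. The ring bonds are redrawn as well: C3-C4 drops to a single bond, C1-C6 drops to a single bond, C9-C6 rises to a double bond and C4-C1 rises to a double bond.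

The one change between the members is the group on C6: a bromine atom in the bromo member, an isopropyl group in the isopropyl member. C6 has no bond to boron on either side of the arrow. It is directly bonded to C9, where B2-C9 breaks, and lies two ring bonds from C3 by way of C9. Each product is a ring isomer of its reactant: C3 is now the saturated ring carbon, holding the boryl group and a hydrogen, and C6 still bears its bromine or isopropyl group, with C9 between C6 and C3.

A gap is called only where it is larger than 1.0 kcal/mol; no structure is optimised anew for either level: the geometries are those of B3LYP-D3(BJ)/def2-SVP; the two barriers have the same kind of zero: the reactant at its lowest located minimum; every barrier below is an electronic energy in the gas phase.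

The bromo member's barrier stands at 4.7 kcal/mol and the isopropyl member's at 3.6 kcal/mol at B3LYP-D3(BJ)/def2-SVP; between the two lies a gap of 1.1 kcal/mol, the isopropyl member being the lower.

For the bromo member the barrier at ωB97M-V/def2-TZVP is 4.3 kcal/mol, for the isopropyl member it is 3.1 kcal/mol; the isopropyl member's is the lower by 1.2 kcal/mol.

The change from B3LYP-D3(BJ)/def2-SVP to ωB97M-V/def2-TZVP moves the bromo member's barrier by -0.4 kcal/mol and the isopropyl member's by -0.5 kcal/mol: the gap (the isopropyl member's barrier less the bromo member's) goes from -1.1 kcal/mol to -1.2 kcal/mol and so moves by 0.1 kcal/mol.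

Among 71 counted pairs that 53 reactions of the class form, a gap moves by 0.6 kcal/mol in the median where a barrier moves by 0.6 kcal/mol (sizes alone), and by 0.9 kcal/mol or less in eight pairs of ten; where the gap is called at B3LYP-D3(BJ)/def2-SVP, in 45 pairs, the order holds at ωB97M-V/def2-TZVP in 31, turns in none and is too close to call in 14; this pair is among those counted.

As for a further pair of this class, the gap at ωB97M-V/def2-TZVP is usually found within 0.9 kcal/mol of the gap at B3LYP-D3(BJ)/def2-SVP; a single barrier moves no further here than a gap: 0.6 kcal/mol in the median against 0.6 kcal/mol; these numbers leave aside how near either level comes to the truth.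

Worked on this pair: a move of 0.1 kcal/mol, within the allowance of 0.9 kcal/mol; and the order stands: the lower barrier is the isopropyl member's at B3LYP-D3(BJ)/def2-SVP and at ωB97M-V/def2-TZVP.

How often such an estimate holds was counted on some computed cases of the class; for further cases it may hold less often.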